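The question is which bonds change in `C[Se][C@H]1C[C@:1]2(C)[N:9]=[CH:7][C@H:4]1[N:6]=[N:5]2>>C[Se][C@H]1C[C:1](C)=[N:9][CH:7]=[CH:4]1.[N:6]#[N:5]` and where the barrier of this step stands among those of its class. In the reactant, bridgehead C1 bears a methyl group and is bonded to N5, N9 and a ring methylene, while bridgehead C4 bears one hydrogen and is bonded to N6, C7 and the ring carbon that carries the methylseleno group. Three bridges of two atoms each join C1 and C4: N5 and N6 with a nitrogen-nitrogen double bond, N9 and C7 with a carbon-nitrogen double bond, and the saturated pair of the methylene and the selenium-bearing carbon. The step drawn here, read from left to right, is a retro-Diels-Alder loss of dinitrogen from the bicyclic adduct of an azine and an alkene. Two bonds break, C1-N5 and N6-C4, and N5-N6 rises to a triple bond in the departing dinitrogen, `N#N`. The remaining molecule, `C[Se][C@@H]1[CH:4]=[CH:7][N:9]=[C:1](C)C1`, is a six-membered ring with N9 as its one nitrogen: C1-N9 and C4-C7 each rise to a double bond, and C7-N9 drops to a single bond. C1 is now an imine carbon bearing the methyl group, and C4 an alkene carbon bearing one hydrogen.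

Geometries from B3LYP-D3(BJ)/def2-SVP; on them electronic energies in the gas phase, barriers from the reactant at its lowest located minimum. From M06-2X/def2-TZVP to ωB97M-V/def2-TZVP this step's barrier goes from 10.0 kcal/mol to 11.2 kcal/mol: by +1.2 kcal/mol. The class's own record, 376 steps computed alike: a median move of +1.3 kcal/mol, eight of ten from +1.2 kcal/mol to +1.5 kcal/mol: this step lies at the lower edge of that span. Take the barrier at M06-2X/def2-TZVP of a next step computed alike and add the median of its class; the barrier at ωB97M-V/def2-TZVP should lie within 0.2 kcal/mol of that: in the class itself that held for eight of ten or more of the steps. With nothing added this step's barriers at M06-2X/def2-TZVP and at ωB97M-V/def2-TZVP lie 1.2 kcal/mol apart; once the median is added the distance is 0.1 kcal/mol (the sum: 11.3 kcal/mol): within the allowance. This step belongs to the 376 steps counted.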